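What happens in this step, and what can I carry from its barrier to a further reaction of the same class?

Start from the reaction as drawn: `C[Se@@:8](=[O:9])[CH2:4][CH2:2]C(F)(F)C(F)(F)F>>C[Se:8][OH:9].FC(F)(F)C(F)(F)[CH:2]=[CH2:4]`.

As drawn, from left to right, this step is a selenoxide syn elimination.

Let us read the left side slowly. The reactant has one selenium atom, Se8, and it carries three groups: a methyl group, the oxygen O9 on a double bond, and the methylene carbon C4. C4 is joined to C2, a second methylene carbon. Of the two hydrogens on C2, the one that moves is called H2. C2 also carries a fluorinated chain of two carbons: a carbon with two fluorines, joined to C2, and then a trifluoromethyl group at the end. That gives five fluorines in all, and none of them stands on a reacting atom. The selenium is drawn with a defined configuration, as a stereocentre. The left side holds one molecule, and the right side holds two.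

Now the bonds. Five of them change: one forms, two break, and two change their order. H2-C2 breaks and H2-O9 forms. C4-Se8 breaks, and that cut separates the selenium part from the carbon chain. C2-C4 rises to a double bond. Se8-O9 drops to a single bond. At the saddle point, the reacting atoms H2, O9, Se8, C4 and C2 form a ring of five atoms.

What is new on the right is this: Se8 now bears the methyl group and O9, and O9 bears the former H2. C4 is a methylene end, and C2 bears one hydrogen and the fluorinated chain.

Both barriers count from the reactant at its lowest located minimum, at B3LYP-D3(BJ)/def2-SVP in the gas phase, with geometries and harmonic frequencies of that level; in this class one molecule passes through the saddle point.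

Vibrations keep half a quantum each even at absolute zero: the zero-point energy; its change on the way to the saddle point goes into the barrier.

The barrier goes from 17.4 kcal/mol in electronic energy to 13.8 kcal/mol with zero-point energy: by -3.6 kcal/mol.

Over 69 counted reactions of the class: a median of -3.6 kcal/mol, -3.9 kcal/mol to -3.3 kcal/mol for four in five.

For a further reaction of the class: its electronic barrier less 3.6 kcal/mol, margin 0.3 kcal/mol: enough in at least four of five counted reactions.

17.4 kcal/mol less 3.6 kcal/mol leaves 13.8 kcal/mol; computed: 13.8 kcal/mol; the gap, 0.0 kcal/mol, lies inside the margin.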